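On the left of `COC/[N:2]=[CH:7]/[C:6]1=[C:4]([CH3:8])CCCC1>>COC[NH:2]/[CH:7]=[C:6]1/CCCC[C:4]1=[CH2:8]`, N2 carries a methoxymethyl group and stands double-bonded to C7, a carbon with one hydrogen. C7 is joined to C6, a member of a six-membered carbocycle. C6 is double-bonded to its ring neighbour C4, and C4 bears the methyl carbon C8, which holds H8. The other four ring atoms are methylene groups, and the drawing changes none of them. The oxygen of the methoxymethyl group stands one carbon away from N2, and no bond to it changes as drawn either. On the right, the former H8 sits on N2, C8 is a methylene end on C4, and C6 is double-bonded to C7.

The step drawn here, read from left to right, is a [1,5] sigmatropic shift of hydrogen from a methyl group, cis to the imine carbon and facing the lone pair of nitrogen, to the nitrogen of a 1-azadiene, giving a dienamine.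

The chain of C8, C4, C6, C7 and N2 links the carbon that gives up H8 to the nitrogen that receives it. H8-N2 forms and H8-C8 breaks. C8-C4 and C6-C7 each rise to a double bond, and C4-C6 and C7-N2 each drop to a single bond.

The saddle point and the minima on both sides were optimised at B3LYP-D3(BJ)/def2-SVP in the gas phase; each further level is a single point on those structures. How high is the barrier for this passage of H8, and what does each further level give for it?

Unless something else is named, an energy here is an electronic energy at B3LYP-D3(BJ)/def2-SVP in the gas phase and a barrier is counted from the reactant at its lowest located minimum. For the optimised saddle point, the calculation finds a barrier that comes to 28.0 kcal/mol above the reactant at its lowest located minimum, in electronic energy at B3LYP-D3(BJ)/def2-SVP in the gas phase. The single points open with a barrier that comes to 32.0 kcal/mol above the reactant at its lowest located minimum, in electronic energy at M06-2X/def2-TZVP//B3LYP-D3(BJ)/def2-SVP in the gas phase. Next comes a barrier that comes to 28.2 kcal/mol above the reactant at its lowest located minimum, in electronic energy at PBE0-D3(BJ)/def2-TZVP//B3LYP-D3(BJ)/def2-SVP in the gas phase. The series ends with a barrier that comes to 31.3 kcal/mol above the reactant at its lowest located minimum, in electronic energy at ωB97X-D/def2-TZVP//B3LYP-D3(BJ)/def2-SVP in the gas phase.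

What separates the two ends of the step, `COC/N=C/C1=C(C)CCCC1` and `C=C1CCCC/C1=C/NCOC`? The optimised minima have a reaction energy that comes to 3.7 kcal/mol between the reactant and the product, each at its lowest located minimum, in electronic energy at B3LYP-D3(BJ)/def2-SVP in the gas phase. The single points begin with a reaction energy that comes to 3.3 kcal/mol between the reactant and the product, each at its lowest located minimum, in electronic energy at M06-2X/def2-TZVP//B3LYP-D3(BJ)/def2-SVP in the gas phase. Next comes a reaction energy that comes to 3.9 kcal/mol between the reactant and the product, each at its lowest located minimum, in electronic energy at PBE0-D3(BJ)/def2-TZVP//B3LYP-D3(BJ)/def2-SVP in the gas phase. The series ends with a reaction energy that comes to 3.3 kcal/mol between the reactant and the product, each at its lowest located minimum, in electronic energy at ωB97X-D/def2-TZVP//B3LYP-D3(BJ)/def2-SVP in the gas phase.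

How far does each barrier stand from the one at the level of the optimisation? For the opening single point, going from B3LYP-D3(BJ)/def2-SVP to M06-2X/def2-TZVP//B3LYP-D3(BJ)/def2-SVP, in electronic energy in the gas phase, raises the barrier, counted from the reactant at its lowest located minimum, by 4.0 kcal/mol. For the next, going from B3LYP-D3(BJ)/def2-SVP to PBE0-D3(BJ)/def2-TZVP//B3LYP-D3(BJ)/def2-SVP, in electronic energy in the gas phase, moves the barrier, counted from the reactant at its lowest located minimum, by 0.2 kcal/mol: the two values count as about the same. For the last, going from B3LYP-D3(BJ)/def2-SVP to ωB97X-D/def2-TZVP//B3LYP-D3(BJ)/def2-SVP, in electronic energy in the gas phase, raises the barrier, counted from the reactant at its lowest located minimum, by 3.3 kcal/mol.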